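How high is the barrier when this nitrone adds to acrolein, and does one number cover it?

The answer starts with the drawing, so take the reaction as written: `CC(=O)/[CH:9]=[N+:3](/C)[O-:8].O=C[CH:4]=[CH2:6]>>CC(=O)[C@@H:9]1[N:3](C)[O:8][C@H:4](C=O)[CH2:6]1`. On the left, C9 carries one hydrogen and an acetyl group, and a double bond joins it to N3. N3 carries a methyl group and O8, with a formal positive charge on N3 and a formal negative charge on O8. The nitrone therefore offers a chain of three atoms, C9, N3 and O8, with a carbon at one end and an oxygen at the other. In acrolein, C4 carries one hydrogen and the formyl group, and C6 is the methylene end of the double bond. These two atoms are the ones that span the ends of the chain.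

Now follow the labels across the arrow. In the product, `CC(=O)[C@H:9]1[CH2:6][C@@H:4](C=O)[O:8][N:3]1C`, C9 is bonded to C6 and O8 is bonded to C4, so a ring of five atoms closes: C9, N3, O8, C4 and C6. The oxygen end of the chain has met the carbon that bears the formyl group, and the carbon end has met the methylene end. The acetyl group stays on C9, the formyl group stays on C4 and the methyl group stays on N3. C6 is now a ring methylene between C9 and C4. Every atom of the two partners is found in the product, and C9 and C4 are drawn as stereocentres, each with one hydrogen.

Energies are electronic, at B3LYP-D3(BJ)/def2-SVP; the barrier is counted from the complex of the two partners; each number in a solvent rests on single points at the gas-phase geometries and is set against the gas phase; 0.5 kcal/mol or less counts as about the same. The saddle point here is the exo one, and at it the reacting atoms form a ring of five atoms. For that saddle point the calculation finds a barrier of 11.2 kcal/mol in the gas phase. In the conductor-like model acetonitrile raises the barrier by 1.1 kcal/mol and toluene raises it by 0.6 kcal/mol. In SMD acetonitrile raises the barrier by 0.9 kcal/mol and toluene raises it by 0.6 kcal/mol. Which of the two continuum models is used, the conductor-like one or SMD, moves the barrier by no more than 0.5 kcal/mol for either solvent. The charges are IAO charges. The labelled atoms are C9, N3 and O8 of the nitrone and C4 and C6 of acrolein: C9-C6 and O8-C4 form, C9-N3 drops to a single bond, and C6-C4 drops to a single bond. Signs aside, the labelled atoms bear 0.23 e less charge at the transition state than at the reactant end of the path. Of every 100 steps computed alike whose labelled atoms bear over 0.10 e less charge, signs aside, at the transition state, acetonitrile in the conductor-like model lowers the barrier in 31, leaves it about the same in 36 and raises it in 33: this step is one of the 33 with the higher barrier; in SMD acetonitrile raises this step's barrier.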